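Groups at the reacting atoms, read off the drawing in `COC(OC)[C:5](=[O:1])[CH:7]=[C:8]=[O:6].[CH:2]#[CH:4]>>COC(OC)[c:5]1[o:1][cH:2][cH:4][c:8](=[O:6])[cH:7]1`: C5 bears a dimethoxymethyl group and is double-bonded to O1, C7 next to it carries one hydrogen, and C8 is the ketene carbon, double-bonded to both C7 and O6. The step drawn here, read from left to right, is a [4+2] cycloaddition of an alpha-oxoketene with an alkyne to a 4H-pyran-4-one. On the left stand two molecules: the ketene, whose chain runs O1, C5, C7, C8, O6, and the alkyne, two carbons C2 and C4 joined by a triple bond, with one hydrogen on each and no substituent. On the right stands one molecule, a six-membered ring made of O1, C2, C4, C8, C7 and C5, with O1 as the one ring oxygen and O6 as the carbonyl oxygen on C8. Two bonds form: O1-C2 joins the ketone oxygen to one alkyne carbon, and C8-C4 joins the ketene carbon to the other. No bond breaks. The remaining changes are changes of drawn order: O1-C5 drops to a single bond, C7-C8 drops to a single bond, C5-C7 rises to a double bond, and C2-C4 drops to a double bond. Only the level of the energy changes: the geometries are those of B3LYP-D3(BJ)/def2-SVP; reaction energies are differences between the separate, relaxed molecules of the two sides; the comparison is of electronic energies in the gas phase. From B3LYP-D3(BJ)/def2-SVP to ωB97M-V/def2-TZVP this step's reaction energy goes from -61.8 kcal/mol to -56.9 kcal/mol: the reaction energy shifts by +4.9 kcal/mol. Among the 277 steps counted for this class, the shift has its median at +6.0 kcal/mol; +4.5 kcal/mol to +7.2 kcal/mol holds eight of ten; this step is among those counted and lies inside that span. As to a further step of the class, the class's rule gives its reaction energy at ωB97M-V/def2-TZVP as the one at B3LYP-D3(BJ)/def2-SVP plus 6.0 kcal/mol, give or take 1.5 kcal/mol (how far the span above reaches from its median); it is the shift's spread that the margin measures: how near either level comes to the true value is another matter. Applied to this step, the rule turns -61.8 kcal/mol into -55.8 kcal/mol (plus 6.0 kcal/mol); the calculation at ωB97M-V/def2-TZVP has -56.9 kcal/mol, 1.1 kcal/mol away, inside the margin.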